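For the step `[N-:2]=[N+:4]=[O:3].Brc1ccc([C:5]#[CH:7])cc1>>Brc1ccc(-[c:5]2[o:3][n:4][n:2][cH:7]2)cc1`, how high is the barrier, how long are the two forming bonds at the transition state, and what does that transition state look like?

The forecaster pictured a linear dipole adding across the triple bond of the aryl alkyne. The step drawn here, read from left to right, is a 1,3-dipolar cycloaddition of nitrous oxide to an alkyne. Partner A is `[N-:2]=[N+:4]=[O:3]`, which bears N2, O3 and N4, and partner B is `[CH:7]#[C:5]c1ccc(Br)cc1`, which bears C5 and C7. Partner A is a chain running N2, N4, O3, with the negative charge drawn on N2 and the positive charge on N4. Partner B carries the para-bromophenyl ring on C5 and a hydrogen on C7. As drawn, O3-C5 and N2-C7 form, and a ring of five atoms closes through C5, O3, N4, N2 and C7.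

The forecaster reasoned that no bond would break outright, so the cost should be all distortion. The forecaster judged this very stable dipole reluctant to give up its cumulated bonding, and the barrier should then be high. The forecaster reasoned that N2 as the negatively charged end would reach for C7. The forecaster thought O3 the more sluggish end because oxygen would bond poorly to carbon in this dipole. Both forming bonds should still be long at the transition state, and the bond to oxygen should be the longer of the two. The forecaster concluded that a strongly downhill step with a high barrier dominated by distortion should have a central transition state.

Take the geometry next. The optimised saddle point has O3-C5 measuring 2.22 Å at the transition state. The forecast of 2.30 Å for O3-C5 proved 0.08 Å too long, which counts as a hit. At the nitrogen end of partner A one finds N2-C7 measuring 1.99 Å. The forecast of 2.05 Å for N2-C7 proved 0.06 Å too long, which counts as a hit. For scale, the finished ring has O3-C5 measuring 1.33 Å at the product end of the path and N2-C7 measuring 1.37 Å.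

Bond orders are Wiberg bond orders in the IAO basis and charges are IAO charges, at B3LYP-D3(BJ)/def2-SVP. How far, then, have the forming bonds come? The saddle point shows O3-C5 with a bond order of 0.25 at the transition state and N2-C7 with a bond order of 0.40. Inside the two partners, the same structure has O3-N4 with a bond order of 1.44, N4-N2 with a bond order of 2.11 and C5-C7 with a bond order of 2.42. O3-C5 stands at 21% of its change in bond order, and N2-C7 stands at 32% of its change in bond order. On average the two forming bonds stand at 26% of their change in bond order. The blind forecast that the transition state would be central does not hold: the transition state is early. The path has a single stage.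

The energies remain. The setting, unless another is named: free energy (low modes after Grimme, 1 atm), ωB97M-V/def2-TZVP//B3LYP-D3(BJ)/def2-SVP, the gas phase, with a barrier measured from the complex of the two partners. The step closes its ring with a -37.8 kcal/mol reaction energy between the minima at the two ends of the path, in free energy (low modes after Grimme, 1 atm) at ωB97M-V/def2-TZVP//B3LYP-D3(BJ)/def2-SVP in the gas phase. On the way there, the calculation asks for 29.3 kcal/mol of electronic energy to distort partner A into its transition-state shape at B3LYP-D3(BJ)/def2-SVP in the gas phase. Beside that stands 9.5 kcal/mol of electronic energy to distort partner B into its transition-state shape at B3LYP-D3(BJ)/def2-SVP in the gas phase. Once the distorted partners meet, the computed structure has an electronic interaction energy of -15.6 kcal/mol between the two distorted partners at the transition state at B3LYP-D3(BJ)/def2-SVP in the gas phase. The 29.3 kcal/mol of electronic energy to distort partner A, the 9.5 kcal/mol of electronic energy to distort partner B and the electronic interaction energy of -15.6 kcal/mol between them add up to the barrier of 23.2 kcal/mol in electronic energy above the separated molecules at B3LYP-D3(BJ)/def2-SVP in the gas phase. The height that the question asks for comes out as a 33.4 kcal/mol barrier above the complex of the two partners, in free energy (low modes after Grimme, 1 atm) at ωB97M-V/def2-TZVP//B3LYP-D3(BJ)/def2-SVP in the gas phase. The blind forecast of 37.0 kcal/mol for the barrier in free energy (low modes after Grimme, 1 atm) above the complex of the two partners at ωB97M-V/def2-TZVP//B3LYP-D3(BJ)/def2-SVP in the gas phase proved 3.6 kcal/mol too high.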